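The bonds to be made and broken are named by the atom labels of this reaction: `CC(=O)OCc1cc[c:2](-[c:9]2[n:4][o:6][c:3](=O)[o:7]2)cc1>>CC(=O)OCc1cc[c:2]([N:4]=[C:9]=[O:7])cc1.O=[C:3]=[O:6]`. The step drawn here, read from left to right, is a loss of carbon dioxide from a dioxazolone to an isocyanate (the Lossen type).

One bond has to be made, C2-N4, and three have to be broken: C2-C9, N4-O6 and C3-O7. The starting material, `CC(=O)OCc1cc[c:2](-[c:9]2[n:4][o:6][c:3](=O)[o:7]2)cc1`, is a benzene ring with two groups para to each other. One is an acetate ester, attached to the benzene ring through a methylene carbon that bears the ester oxygen. The other group stands on the aromatic carbon C2 and is a five-membered heterocycle. Going round that ring, the atoms run C9, N4, O6, C3, O7 and back to C9. C9 is the ring carbon attached to C2, and it has a double bond to N4 as drawn. C3 is a carbonyl carbon, flanked by O6 and O7, with its own oxygen outside the ring. The two benzene carbons next to C2 each bear a hydrogen.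

The new bond C2-N4 forms and C2-C9 breaks, which moves the aryl group from C9 to N4. N4-O6 breaks and C3-O7 breaks, which splits the five-membered ring into two fragments. C9-O7 rises to a double bond, and O6-C3 rises to a double bond. N4 now bears C2 and a double bond to C9, giving `CC(=O)OCc1cc[c:2]([N:4]=[C:9]=[O:7])cc1`. C3 leaves with O6 and its carbonyl oxygen as `O=C=O`. No bond of the ester arm stands among those that change, and the arm stays para to C2 on both sides of the arrow.

Both barriers are electronic energies in the gas phase, counted from the reactant at its lowest located minimum, on geometries from B3LYP-D3(BJ)/def2-SVP. From M06-2X/def2-TZVP to ωB97M-V/def2-TZVP this step's barrier goes from 49.9 kcal/mol to 45.2 kcal/mol: by -4.7 kcal/mol. Over 132 steps of the class, computed alike, that change has a median of -4.2 kcal/mol; its middle eight tenths run from -4.8 kcal/mol to -3.6 kcal/mol: this step lies inside that span. Add the class's median to a barrier at M06-2X/def2-TZVP: in eight of ten or more of these steps the sum lay within 0.6 kcal/mol of the barrier at ωB97M-V/def2-TZVP; on a next step of the class allow for as much. For this step the sum is 45.7 kcal/mol and the barrier at ωB97M-V/def2-TZVP 45.2 kcal/mol: 0.5 kcal/mol apart, within the allowance.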